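I start with `[H]/N=C(/[N:7]=[CH2:4])[C:9](C)=[C:6](N)[NH2:5]` and read what sits where. C4 is a methylene end, doubly bonded to N7. N7 hangs on an imine carbon, and that carbon is joined to C9. C9 carries a methyl group and is doubly bonded to C6. C6 bears two amino groups; one of them is N5, which holds H5.

Now the product, `[H]/N=C1/[N:7]([CH3:4])[C:9]1(C)/[C:6](N)=[N:5]/[H]`. H5 has left N5 and sits on C4, so C4 is now a methyl group on N7. That means N5-H5 breaks and C4-H5 forms. N7 is now bonded to C9. C9-N7 forms, and a ring of three atoms closes in the product: N7, C9 and the imine carbon between them. C6-N5 rises to a double bond. C6-C9 drops to a single bond. C4-N7 drops to a single bond. I count three bonds made or broken and three that change order, all in the same step.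

At the saddle point the reacting atoms form a ring of six: C4, H5, N5, C6, C9, N7. I check that every one of the six changing bonds lies on this ring. It does.

What is open? How high is the climb? What does the product cost against the reactant? And how does the number move when the level changes while the structures stay put?

I need a convention now: what follows is electronic energy at B3LYP-D3(BJ)/def2-SVP in the gas phase wherever nothing else is named, with each barrier counted from the minimum at the reactant end of the path.

For the geometry's own level the calculation gives a barrier of 45.3 kcal/mol in electronic energy above the minimum at the reactant end of the path at B3LYP-D3(BJ)/def2-SVP in the gas phase. For the product end it gives a reaction energy in electronic energy between the minima at the two ends of the path at B3LYP-D3(BJ)/def2-SVP in the gas phase that comes to 17.8 kcal/mol.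

Next, the same name with the dispersion term left off. The calculation gives a barrier of 46.0 kcal/mol in electronic energy above the minimum at the reactant end of the path at B3LYP/def2-SVP//B3LYP-D3(BJ)/def2-SVP in the gas phase. I note that in electronic energy in the gas phase, the change from B3LYP-D3(BJ)/def2-SVP to B3LYP/def2-SVP//B3LYP-D3(BJ)/def2-SVP moves the barrier, counted from the minimum at the reactant end of the path, by 0.7 kcal/mol, which counts as about the same.

Then the next level in line. Here the calculation gives a barrier of 51.6 kcal/mol in electronic energy above the minimum at the reactant end of the path at M06-2X/def2-TZVP//B3LYP-D3(BJ)/def2-SVP in the gas phase. Against my starting point, in electronic energy in the gas phase, the change from B3LYP-D3(BJ)/def2-SVP to M06-2X/def2-TZVP//B3LYP-D3(BJ)/def2-SVP raises the barrier, counted from the minimum at the reactant end of the path, by 6.3 kcal/mol. The product end comes with a reaction energy in electronic energy between the minima at the two ends of the path at M06-2X/def2-TZVP//B3LYP-D3(BJ)/def2-SVP in the gas phase that comes to 16.3 kcal/mol.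

One level remains. The calculation gives a barrier of 51.1 kcal/mol in electronic energy above the minimum at the reactant end of the path at ωB97M-V/def2-TZVP//B3LYP-D3(BJ)/def2-SVP in the gas phase. It also gives a reaction energy in electronic energy between the minima at the two ends of the path at ωB97M-V/def2-TZVP//B3LYP-D3(BJ)/def2-SVP in the gas phase that comes to 17.5 kcal/mol. As for the shift, in electronic energy in the gas phase, the change from B3LYP-D3(BJ)/def2-SVP to ωB97M-V/def2-TZVP//B3LYP-D3(BJ)/def2-SVP raises the barrier, counted from the minimum at the reactant end of the path, by 5.8 kcal/mol.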